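`C[C:9]1=[C:10](C(F)(F)F)[C:5](=[O:8])[C:4](=[O:3])[O:1]1>>C[C:9]([C:10](C(F)(F)F)=[C:5]=[O:8])=[O:1].[C-:4]#[O+:3]`

`C[C:9]1=[C:10](F)[C:5](=[O:8])[C:4](=[O:3])[O:1]1>>C[C:9]([C:10](F)=[C:5]=[O:8])=[O:1].[C-:4]#[O+:3]`

One class holds both reactions shown: taken from left to right as drawn, either one is a loss of carbon monoxide from a furan-2,3-dione to an alpha-oxoketene.

In the trifluoromethyl member and the fluoro member alike, the left-hand side is a single ring: O1 is bonded to C9 and to C4, C4 carries O3 and is bonded to C5, C5 carries O8 and is bonded to C10, and C10 is double-bonded to C9. The right-hand side holds two separate molecules: the open-chain alpha-oxoketene, in which C9 carries O1 as a ketone and C5 is the ketene carbon between C10 and O8, and carbon monoxide, made of C4 and O3. Two bonds of the ring are gone: O1-C4 breaks and C4-C5 breaks. The right-hand side joins no pair of atoms that was unbonded on the left. What it has are multiple bonds between atoms already bonded: O1-C9 rises to a double bond, C5-C10 rises to a double bond, and C4-O3 rises to the triple bond of carbon monoxide, while C10-C9 drops to a single bond. The one group changed is the substituent on C10, a trifluoromethyl group in one member and a fluoro group in the other. On each side it sits on C10, where C5-C10 and C10-C9 meet. It lies next to C5, one end of the broken C4-C5, and further off from O1-C4.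

Which member has the lower, that is the more negative, reaction energy is said only for differences above 1.0 kcal/mol; neither the kind of energy nor the level changes: each number is an electronic reaction energy at B3LYP-D3(BJ)/def2-SVP; a reaction energy is, for both members, the difference between the separate, relaxed molecules of the two sides, left-hand side subtracted from right-hand side; structures are not part of the comparison: reactants and products are the gas-phase ones in both media.

In the gas phase, 21.5 kcal/mol is computed as the reaction energy of the trifluoromethyl member, 28.6 kcal/mol as that of the fluoro member; the trifluoromethyl member's reaction energy is the lower of the two, by 7.1 kcal/mol.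

The reaction energies in a conductor-like polarizable continuum model of acetonitrile are 24.5 kcal/mol (the trifluoromethyl member) and 30.9 kcal/mol (the fluoro member); the trifluoromethyl member's reaction energy is the lower of the two, by 6.4 kcal/mol.

The difference, the fluoro member's reaction energy less the trifluoromethyl member's, is itself a reaction energy: that of a formal exchange, the fluoro member's reaction run forwards and the trifluoromethyl member's run backwards.

The step from the gas phase to the conductor-like model of acetonitrile changes the reaction energy of the trifluoromethyl member by +3.0 kcal/mol and that of the fluoro member by +2.3 kcal/mol: the difference goes from +7.1 kcal/mol to +6.4 kcal/mol, a change of 0.7 kcal/mol.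

For this class the count runs over 387 pairs, which draw on 281 reactions: one reaction energy shifts by 1.8 kcal/mol and a pair's difference by 0.4 kcal/mol (median sizes); in eight pairs out of ten the difference changes by 1.0 kcal/mol at most; for the 227 pairs that can be ranked in the gas phase, the ranking in the conductor-like model of acetonitrile is the same in 215, reversed in 1 and too close to call in 11; this pair is one of the pairs counted for the class.

For one more pair from the class, take the difference in the conductor-like model of acetonitrile to be its value in the gas phase: within 1.0 kcal/mol of that value eight times out of ten; the ranking is kept in 215 of 227 ranked pairs; a difference changes by 0.4 kcal/mol in the median, a reaction energy on its own shifts by 1.8 kcal/mol: at least twice as much; whether the continuum model is right in itself, these counts do not say.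

For this pair the rule is off by 0.7 kcal/mol, a miss within the 1.0 kcal/mol that covers eight pairs in ten; the trifluoromethyl member stays the lower member, in the gas phase and in the conductor-like model of acetonitrile.

How often such an estimate holds was counted on some computed cases of the class; for further cases it may hold less often.

The gas-phase reaction energies are better taken from ωB97M-V/def2-TZVP, which on the same geometries gives +13.9 kcal/mol for the trifluoromethyl member and +21.6 kcal/mol for the fluoro member.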